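Two bonds have to go in `COC[C@@H]1C[C@H:5]2[CH:1]=[N:3][C@@H:6]1[N:9]=[N:2]2>>COC[C@@H]1C[CH:5]=[CH:1][N:3]=[CH:6]1.[N:2]#[N:9]`: C5-N2 and N9-C6. Let us read the reactant on the board. C5 and C6 are the bridgeheads of a bicycle with three bridges of two atoms each: C1 and N3, joined by a double bond; N2 and N9, joined by a double bond; and a methylene carbon on C5 paired with the carbon on C6 that carries the methoxymethyl group. No atom pair that stands apart in the reactant is joined in the products. The rest is a reshuffling of bond orders: C5-C1 rises to a double bond, C6-N3 rises to a double bond, N3-C1 drops to a single bond, and N2-N9 rises to a triple bond. What we keep is the six-membered ring of `COC[C@H]1C=NC=CC1`, and N2 and N9 leave as `N#N`.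

As drawn, from left to right, this step is a retro-Diels-Alder loss of dinitrogen from the bicyclic adduct of an azine and an alkene.

The saddle point and the minima on both sides were optimised at B3LYP-D3(BJ)/def2-SVP, in the gas phase, and every other level on our board is a single point on those structures. How high is the saddle point above the reactant? How far does that number differ from level to level? And what lies between the two sides of the reaction?

What follows is electronic energy at B3LYP-D3(BJ)/def2-SVP in the gas phase wherever nothing else is named, with each barrier counted from the reactant at its lowest located minimum.

We take the shifts first, going through the levels in the order their names suggest. Going from B3LYP-D3(BJ)/def2-SVP to B3LYP/6-31G(d)//B3LYP-D3(BJ)/def2-SVP, in electronic energy in the gas phase, moves the barrier, counted from the reactant at its lowest located minimum, by 0.2 kcal/mol, which counts as about the same. The dispersion term has its own entry on the board: at B3LYP-D3(BJ)/def2-SVP, in electronic energy, the D3(BJ) dispersion term moves the barrier, counted from the reactant at its lowest located minimum, by 0.4 kcal/mol, which counts as about the same. Three further names remain. For the first of these, going from B3LYP-D3(BJ)/def2-SVP to M06-2X/def2-TZVP//B3LYP-D3(BJ)/def2-SVP, in electronic energy in the gas phase, raises the barrier, counted from the reactant at its lowest located minimum, by 2.2 kcal/mol. For the second, going from B3LYP-D3(BJ)/def2-SVP to PBE0-D3(BJ)/def2-SVP//B3LYP-D3(BJ)/def2-SVP, in electronic energy in the gas phase, raises the barrier, counted from the reactant at its lowest located minimum, by 3.7 kcal/mol. For the third, going from B3LYP-D3(BJ)/def2-SVP to ωB97X-D/def2-SVP//B3LYP-D3(BJ)/def2-SVP, in electronic energy in the gas phase, raises the barrier, counted from the reactant at its lowest located minimum, by 4.8 kcal/mol.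

Now we write up the barriers themselves, in the same order. In the calculation, keeping the structures of the saddle point and of the minima on both sides as B3LYP-D3(BJ)/def2-SVP gave them, the barrier in electronic energy above the reactant at its lowest located minimum in the gas phase is 9.1 kcal/mol at B3LYP-D3(BJ)/def2-SVP, 9.3 kcal/mol at B3LYP/6-31G(d), 9.5 kcal/mol at B3LYP/def2-SVP, 11.3 kcal/mol at M06-2X/def2-TZVP, 12.8 kcal/mol at PBE0-D3(BJ)/def2-SVP and 13.9 kcal/mol at ωB97X-D/def2-SVP.

Now the energy between the two sides, for the same levels in the same order. For the loss of dinitrogen from our bicycle, the calculation has a -30.2 kcal/mol reaction energy in electronic energy between the separate, relaxed molecules of the two sides at B3LYP-D3(BJ)/def2-SVP in the gas phase. Next to it we write a -32.9 kcal/mol reaction energy in electronic energy between the separate, relaxed molecules of the two sides at B3LYP/6-31G(d)//B3LYP-D3(BJ)/def2-SVP in the gas phase, and then a -35.2 kcal/mol reaction energy in electronic energy between the separate, relaxed molecules of the two sides at B3LYP/def2-SVP//B3LYP-D3(BJ)/def2-SVP in the gas phase. Beside those go a -34.9 kcal/mol reaction energy in electronic energy between the separate, relaxed molecules of the two sides at M06-2X/def2-TZVP//B3LYP-D3(BJ)/def2-SVP in the gas phase and a -22.0 kcal/mol reaction energy in electronic energy between the separate, relaxed molecules of the two sides at PBE0-D3(BJ)/def2-SVP//B3LYP-D3(BJ)/def2-SVP in the gas phase. The final entry on the board is a -28.6 kcal/mol reaction energy in electronic energy between the separate, relaxed molecules of the two sides at ωB97X-D/def2-SVP//B3LYP-D3(BJ)/def2-SVP in the gas phase.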